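Which bonds have to be made and broken in `Fc1ccc([C:6](=[CH2:2])/[CH:7]=[CH:8]\[CH:9]=[CH:4]/[CH3:3])cc1>>Fc1ccc(/[C:6]([CH3:2])=[CH:7]/[CH:8]=[CH:9]\[CH:4]=[CH2:3])cc1`, and what barrier does the calculation give for this step? As drawn, from left to right, this step is a [1,7]-sigmatropic hydrogen shift. H3-C2 has to be made and H3-C3 has to be broken. H3 starts on C3, a methyl carbon that bears three hydrogens, H3 among them, and it ends on C2, a methylene end that bears two hydrogens in the reactant. Between these two carbons lie C4, C9, C8, C7 and C6, which makes a chain of seven carbons in all. The reactant is a neutral open-chain triene: double bonds join C6 to C2, C7 to C8 and C9 to C4, and single bonds join C6 to C7 and C8 to C9. C4 carries C3 and one hydrogen, and C9, C8 and C7 carry one hydrogen each. C6 carries a para-fluorophenyl group, and none of the bonds of its ring stands among those that change. Across the double bond between C7 and C8, C6 and C9 are drawn cis; across the double bond between C9 and C4, C8 and C3 are drawn cis. Along the chain, C3-C4 rises to a double bond, C9-C8 rises to a double bond and C7-C6 rises to a double bond, while C4-C9 drops to a single bond, C8-C7 drops to a single bond and C6-C2 drops to a single bond. New in the product, an isomer of the reactant, are a methylene end at C3 and a methyl group at C2, which C6 now bears beside the para-fluorophenyl group. The geometries come from B3LYP-D3(BJ)/def2-SVP; the barriers, electronic energies in the gas phase, count from the reactant at its lowest located minimum. Between M06-2X/def2-TZVP and ωB97M-V/def2-TZVP this step's barrier moves by +1.9 kcal/mol: from 23.5 kcal/mol to 25.4 kcal/mol. Over 210 steps of the class, computed alike, that change has a median of +1.3 kcal/mol; its middle eight tenths run from +0.7 kcal/mol to +1.8 kcal/mol: this step lies over the upper end of that span. A next step of this class computed alike: its barrier at M06-2X/def2-TZVP plus the class's median, give or take 0.6 kcal/mol, is what to expect at ωB97M-V/def2-TZVP: it held in eight of ten or more of these steps. For this step the sum is 24.8 kcal/mol and the barrier at ωB97M-V/def2-TZVP 25.4 kcal/mol: 0.6 kcal/mol apart, within the allowance; that allowance is the span's longer side: a step can lie beyond the nearer end of the span and within the allowance; taken as it is, the barrier at M06-2X/def2-TZVP misses that at ωB97M-V/def2-TZVP by 1.9 kcal/mol; this step is itself among the 210 steps counted.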